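Start with the molecule at the reactant end of the path, and read it atom by atom. Here is the whole step as drawn: `CC[C:7](CC#N)([CH2:6]C)[S@:8](C)=[O:1]>>CC/[C:7](CC#N)=[CH:6]/C.C[S:8][OH:1]`. As drawn, from left to right, this step is a sulfoxide syn elimination.

Go through the left side with me. The centre of the molecule is C7, a carbon with three carbon neighbours, one sulfur neighbour and no hydrogen on it. C7 carries an ethyl group, a cyanomethyl arm, C6 and S8. C6 is a methylene carbon with a methyl group on it, and H6 is one of its two hydrogens. S8 is bonded to C7, to a methyl group and to the oxygen O1, and the bond to O1 is drawn double.

Now the right side. Two molecules stand there. In one of them, C7 and C6 are joined by a double bond; C7 keeps its ethyl group and its cyanomethyl arm, and C6 keeps its methyl group. In the other, S8 holds its methyl group and a single bond to O1, and O1 carries the former H6.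

Read off the changes. H6-O1 forms, H6-C6 breaks, C7-S8 breaks, and C6-C7 rises to a double bond. One bond forms and two break in the drawing, and one molecule on the left gives two on the right.

You will want two conventions for what comes next. The level is B3LYP-D3(BJ)/def2-SVP in the gas phase, the energies are given in electronic energy and a barrier is counted from the minimum at the reactant end of the path, unless something else is named. Also, by bond order is meant the Wiberg bond order in the IAO basis, by charge the IAO charge.

Keep your eye on H6-O1, H6-C6 and C7-S8. The point at 1% of the stretch of the path in which the bonds change has an electronic energy at B3LYP-D3(BJ)/def2-SVP in the gas phase of 7.7 kcal/mol above the minimum at the reactant end of the path, with 2.11 Å for H6-O1 (bond order 0.04), 1.10 Å for H6-C6 (0.90), 2.01 Å for C7-S8 (0.74).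

The path has a single stage.

Where does the transition state lie? The transition state is reached at 60% of the stretch of the path in which the bonds change. How high is that point? The step has a barrier that comes to 21.9 kcal/mol in electronic energy above the minimum at the reactant end of the path at B3LYP-D3(BJ)/def2-SVP in the gas phase. Beside it stands a barrier that comes to 34.1 kcal/mol in electronic energy above the minimum at the reactant end of the path at ωB97M-V/def2-TZVP//B3LYP-D3(BJ)/def2-SVP in the gas phase.

How far have the three bonds come at the transition state? The three forming and breaking bonds have made 49% of their change in bond order at the transition state, on average: by that measure (under 40% early, over 60% late) it is central; where it lies on the way, in per cent of the stretch, is another measure.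

Now return to the atoms H6, O1, C6, C7 and S8, and read their distances at that point. The point at 60% of the stretch of the path in which the bonds change has an electronic energy at B3LYP-D3(BJ)/def2-SVP in the gas phase of 21.9 kcal/mol above the minimum at the reactant end of the path, with 1.33 Å for H6-O1 (bond order 0.37), 1.29 Å for H6-C6 (0.51), 2.51 Å for C7-S8 (0.36).

At 60% of that stretch the path is not yet at its end: the energy there lies 21.8 kcal/mol above the minimum at the product end of the path. The step carries a 0.1 kcal/mol reaction energy in electronic energy between the minima at the two ends of the path at B3LYP-D3(BJ)/def2-SVP in the gas phase. The def2-SVP basis is too small for the bonds of oxidised sulfur. On the same geometries the more reliable ωB97M-V/def2-TZVP gives this step a reaction energy of +8.4 kcal/mol.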